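Two bonds have to be made in `CC(C)[C:2](C)=[C:6]=O.FC(F)[CH:9]=[O:7]>>CC(C)[C@:2]1(C)[C:6](=O)[O:7][C@H:9]1C(F)F`: C2-C9 and C6-O7. Of the double bonds drawn on the left, C2-C6 drops to a single bond and C9-O7 drops to a single bond. As drawn, from left to right, this step is a [2+2] cycloaddition of a ketene with a carbonyl compound to a beta-lactone.

What is the molecule that brings C2 and C6? It is the ketene `C[C:2](=[C:6]=O)C(C)C`. C6 stands between C2 and a terminal oxygen, with a double bond to each. C2 carries a methyl group and an isopropyl group, and it bears no hydrogen.

What brings C9 and O7? That is the aldehyde `[O:7]=[CH:9]C(F)F`. C9 carries one hydrogen and a difluoromethyl group, and O7 is its carbonyl oxygen.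

What stands on the right? One molecule, `CC(C)[C@:2]1(C)[C:6](=O)[O:7][C@H:9]1C(F)F`, and it holds a four-membered ring. Its ring atoms run C2, C6, O7, C9, and C9 closes back onto C2. C6 is now a carbonyl carbon with O7 as its second oxygen.

What does the drawing specify at the carbons of the new C2-C9 bond? Both C2 and C9 are stereocentres, each with its configuration drawn.

Both levels are run on one set of geometries, from B3LYP-D3(BJ)/def2-SVP; a reaction energy is the difference between the separate, relaxed molecules of the two sides; the comparison is of electronic energies in the gas phase. At B3LYP-D3(BJ)/def2-SVP this step's reaction energy is -41.0 kcal/mol; at B3LYP-D3(BJ)/def2-TZVP it is -32.7 kcal/mol: the reaction energy shifts by +8.3 kcal/mol. Within the class, over 383 counted steps, the same change of level shifts the reaction energy by +6.3 kcal/mol in the median, by +5.4 kcal/mol to +7.4 kcal/mol in eight of ten; among those counted, this step lies over that span. As to a further step of the class, add 6.3 kcal/mol to the value at B3LYP-D3(BJ)/def2-SVP, and the result estimates its reaction energy at B3LYP-D3(BJ)/def2-TZVP; the margin is 1.1 kcal/mol, that span's farthest reach from its median; the margin tells how well the one level can stand in for the other in this class, not how accurate either is. Worked on this step, -41.0 kcal/mol plus 6.3 kcal/mol makes -34.7 kcal/mol, where B3LYP-D3(BJ)/def2-TZVP gives -32.7 kcal/mol; the difference, 2.0 kcal/mol, is outside the margin. This step's reaction energy is better taken from ωB97M-V/def2-TZVP, which on the same geometries gives -40.9 kcal/mol.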